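Let us begin at the reactant end of the path, before any bond has started to change. Here is the reaction as drawn, with the reacting atoms labelled: `CN(C)C(=O)[C:8]1=[CH:9][CH2:1]N(C)[CH2:5]1>>CN(C)C(=O)[c:8]1[cH:9][cH:1]n(C)[cH:5]1.[H][H]`. On the left you have one molecule, `CN1CC=C(C(=O)N(C)C)C1`. On the right you have two, the ring compound `CN(C)C(=O)c1ccn(C)c1` and dihydrogen, `[H][H]`.

As drawn, from left to right, this step is a loss of dihydrogen from a five-membered ring (a 1,4-elimination across the ring).

What do you see in the reactant? Walk round its ring and you meet five atoms: the ring nitrogen, C1, C9, C8 and C5. The nitrogen carries a methyl group. C1 and C5 are the two methylene carbons, and each is bonded directly to that nitrogen. C8 and C9 are joined by the one double bond of the ring.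

Which hydrogens are involved? H1 sits on C1 and H5 sits on C5. Each of these carbons has a second hydrogen, and that one stays in place, so C1 and C5 each end up with one hydrogen in the product.

What else stands at the reacting atoms? The two ends of the ring differ as drawn. C5 has C8 as its neighbour, and C8 bears a dimethylamide group, attached through the carbonyl carbon. C1 has C9 as its neighbour, and C9 bears a single hydrogen.

Now, which bonds have to change? Two bonds break: H1-C1 and C5-H5. One bond forms: H1-H5, which makes the departing dihydrogen. Inside the ring, three more bonds change as you go from left to right. C1-C9 rises to a double bond. C8-C5 rises to a double bond. C9-C8 drops to a single bond.

And what stays as it was? The ring keeps its five atoms, and the bonds from the nitrogen to C1 and C5 remain in place. The methyl group on the nitrogen and the dimethylamide group on C8 appear on both sides of the arrow as drawn.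

Counted from the minimum at the reactant end of the path, the energies are electronic, at B3LYP-D3(BJ)/def2-SVP in the gas phase; how far a bond has come is measured by the share made of its change in Wiberg bond order from end to end of the path. This step's barrier is 44.7 kcal/mol and its reaction energy +1.8 kcal/mol. The saddle point in numbers: H1-H5 1.11 Å (bond order 0.40), H1-C1 1.52 Å (bond order 0.46) and C5-H5 1.47 Å (bond order 0.49). There the three forming and breaking bonds have come 45% of their way on the mean; in its class, 128 steps computed alike, the median is 47% and eight of ten lie between 45% and 55%: this step lies at the lower edge of that span, within a point of its end. Halved at the median of their reaction energies, +10.1 kcal/mol, these steps show a median of 45% at the saddle points of the less uphill half and of 48% in the other half: in this class the bonds have come less far at the saddle points of the less uphill steps; this step is of the less uphill half. Its class beside two others computed alike, in the order of their median reaction energies; each gives that median and the median of how far the bonds have come at the saddle points: a 1,3-dipolar cycloaddition of an azomethine imine to an alkyne, 57 steps: -58.7 kcal/mol, 24%; a Claisen-type [3,3]-sigmatropic rearrangement of an allyl vinyl or allyl aryl ether, sulfide or amine, 2,117 steps: -16.3 kcal/mol, 44%; this step's class, 128 steps: +10.1 kcal/mol, 47%. On a next step of this step's class allow for 8 points to either side of the class's median: eight of ten or more of its steps lie within that; less far the less uphill that next step is.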